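`[CH:1]#[N+:5][O-:8].CC[CH:3]=[S:7]>>CC[C@@H:3]1[O:8][N:5]=[CH:1][S:7]1`

`Cl[C:1]#[N+:5][O-:8].CC[CH:3]=[S:7]>>CC[C@H:3]1[O:8][N:5]=[C:1](Cl)[S:7]1`

One class holds both reactions shown: taken from left to right as drawn, either one is a 1,3-dipolar cycloaddition of a nitrile oxide to a thiocarbonyl group.

Common to both reactions: the thiocarbonyl partner `CC[CH:3]=[S:7]`, with its ethyl group on C3. On the left-hand side, the hydrogen member pairs it with the nitrile oxide `[CH:1]#[N+:5][O-:8]`, and the chloro member pairs it with the nitrile oxide `Cl[C:1]#[N+:5][O-:8]`. On the right-hand side, each has one molecule, a five-membered ring running C1, S7, C3, O8, N5: `CC[C@@H:3]1[O:8][N:5]=[CH:1][S:7]1` for the hydrogen member, `CC[C@H:3]1[O:8][N:5]=[C:1](Cl)[S:7]1` for the chloro member. Two bonds are new on the right, C1-S7 and O8-C3. No atom pair loses its connection: S7-C3 drops to a single bond, C1-N5 is triple on the left and double on the right, and the formal charges on N5 and O8 are gone. The one changed group is on C1: a hydrogen atom in the hydrogen member, a chlorine atom in the chloro member. On both sides it sits directly on an atom whose bonds change.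

Only the level changes; the reaction energies stay electronic and in the gas phase; lower means further towards the negative; at 1.0 kcal/mol or less apart, two reaction energies are too close to call; a reaction energy is, for both members, the difference between the separate, relaxed molecules of the two sides, left-hand side subtracted from right-hand side; the structures of reactants and products were optimised once, at B3LYP-D3(BJ)/def2-SVP, and both levels use them.

At B3LYP/def2-SVP the reaction energy of the hydrogen member is -37.3 kcal/mol and that of the chloro member -44.0 kcal/mol; the difference comes to 6.7 kcal/mol, and the lower value belongs to the chloro member.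

At B3LYP-D3(BJ)/def2-SVP the hydrogen member shows a reaction energy of -43.0 kcal/mol, the chloro member one of -51.0 kcal/mol: the chloro member is lower in reaction energy by 8.0 kcal/mol.

The difference, the chloro member's reaction energy less the hydrogen member's, is itself a reaction energy: that of a formal exchange, the chloro member's reaction run forwards and the hydrogen member's run backwards.

From B3LYP/def2-SVP to B3LYP-D3(BJ)/def2-SVP, -5.7 kcal/mol is the shift of the hydrogen member's reaction energy and -7.0 kcal/mol that of the chloro member's; the difference was -6.7 kcal/mol and becomes -8.0 kcal/mol: a change of 1.3 kcal/mol.

For 83 pairs from 59 reactions of the class, this change of level shifts a reaction energy by 6.5 kcal/mol and the difference within a pair by 1.2 kcal/mol, median sizes; in eight pairs out of ten the difference changes by at most 1.5 kcal/mol; 66 pairs can be ranked at B3LYP/def2-SVP, and at B3LYP-D3(BJ)/def2-SVP the ranking is unchanged in 51, reversed in none and lost, as too close, in 15; that count includes this pair.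

For a pair of the class that was not counted, the difference at B3LYP/def2-SVP is kept as the estimate at B3LYP-D3(BJ)/def2-SVP, with 1.5 kcal/mol either way covering eight cases out of ten; the ranking is kept in 51 of 66 ranked pairs; one reaction energy alone shifts by 6.5 kcal/mol in the median, at least double the 1.2 kcal/mol of a difference; what is measured is the change of level, not the error of either level.

This pair: a change of 1.3 kcal/mol in the difference, within the 1.5 kcal/mol that covers eight pairs in ten; at B3LYP/def2-SVP as at B3LYP-D3(BJ)/def2-SVP, the lower reaction energy belongs to the chloro member.

How often such an estimate holds was counted on some computed cases of the class; for further cases it may hold less often.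

With the geometries unchanged, a better level, ωB97M-V/def2-TZVP, gives reaction energies of -49.1 kcal/mol for the hydrogen member and -58.5 kcal/mol for the chloro member.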